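What do people mean by "the barrier" of this carbon dioxide loss, when one saddle point can be quoted as several numbers?

Let us start from the drawing, and then take the numbers one at a time. The step as drawn runs `COC(=O)[C@@:4]12[C@H](c3cccs3)C[C@@H:1]([CH:3]=[CH:9]1)[O:8][C:2]2=O>>COC(=O)[C:4]1=[CH:9][CH:3]=[CH:1]C[C@H]1c1cccs1.O=[C:2]=[O:8]`. C4 carries the methyl ester group and is bonded to the lactone carbonyl carbon C2. The saturated carbon next to C4 carries the thienyl group. C1 carries the lactone oxygen O8, and the alkene C3-C9 bridges C1 and C4. Two bonds break, C4-C2 and C1-O8. C3-C9 drops to a single bond, while C4-C9 and C3-C1 each rise to a double bond. O8-C2 rises to a double bond in the departing carbon dioxide.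

As drawn, from left to right, this step is a retro-Diels-Alder loss of carbon dioxide from the bicyclic adduct of a 2-pyrone and an alkene.

The forecaster expected the departure of so stable a small molecule to lower the barrier. It reasoned that the ester group on C4 could spread developing electron density at the transition state. The barrier should still be one that needs heating. For the energy of the whole step, the forecaster reasoned that two sigma bonds would be traded for one new pi bond plus the second pi bond of carbon dioxide. It expected the ester to gain conjugation with the new diene. The electronic energy should then run downhill.

Now for the convention behind the numbers: unless something else is named, an energy here is an electronic energy at ωB97M-V/def2-TZVP on geometries from B3LYP-D3(BJ)/def2-SVP in the gas phase, and a barrier is counted from the reactant at its lowest located minimum. The saddle point carries a 36.8 kcal/mol barrier in electronic energy above the reactant at its lowest located minimum at ωB97M-V/def2-TZVP//B3LYP-D3(BJ)/def2-SVP in the gas phase. As for the height of this climb, the blind forecast of 30.0 kcal/mol for the barrier in electronic energy above the reactant at its lowest located minimum at ωB97M-V/def2-TZVP//B3LYP-D3(BJ)/def2-SVP in the gas phase lies 6.8 kcal/mol under the calculated value.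

Now we walk through the kinds of energy. Zero-point energy brings us to a 34.3 kcal/mol barrier in electronic energy with zero-point energy above the reactant at its lowest located minimum at ωB97M-V/def2-TZVP//B3LYP-D3(BJ)/def2-SVP in the gas phase. Enthalpy comes next, with a 34.7 kcal/mol barrier in enthalpy above the reactant at its lowest located minimum at ωB97M-V/def2-TZVP//B3LYP-D3(BJ)/def2-SVP in the gas phase. The free energy step gives a 33.9 kcal/mol barrier in free energy (harmonic, 1 atm) above the reactant at its lowest located minimum at ωB97M-V/def2-TZVP//B3LYP-D3(BJ)/def2-SVP in the gas phase. The treatment of the low modes is the next choice, and it gives a 33.9 kcal/mol barrier in free energy (low modes after Grimme, 1 atm) above the reactant at its lowest located minimum at ωB97M-V/def2-TZVP//B3LYP-D3(BJ)/def2-SVP in the gas phase.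

The standard state says at which fixed pressure or, for a dissolved species, at which fixed concentration a free energy is counted. Changing that reference gives a 33.9 kcal/mol barrier in free energy (harmonic, 1 M) above the reactant at its lowest located minimum at ωB97M-V/def2-TZVP//B3LYP-D3(BJ)/def2-SVP in the gas phase. With both choices made, the calculation has a 33.9 kcal/mol barrier in free energy (low modes after Grimme, 1 M) above the reactant at its lowest located minimum at ωB97M-V/def2-TZVP//B3LYP-D3(BJ)/def2-SVP in the gas phase.

And where does the step lead? The path ends with a reaction energy of -10.2 kcal/mol in electronic energy between the minima at the two ends of the path at ωB97M-V/def2-TZVP//B3LYP-D3(BJ)/def2-SVP in the gas phase. The same two ends show a reaction energy of -14.1 kcal/mol in electronic energy between the minima at the two ends of the path at B3LYP-D3(BJ)/def2-SVP in the gas phase. The separated products show a reaction energy of -8.7 kcal/mol in electronic energy between the separate, relaxed molecules of the two sides at ωB97M-V/def2-TZVP//B3LYP-D3(BJ)/def2-SVP in the gas phase. The blind forecast of -10.0 kcal/mol for the reaction energy in electronic energy between the separate, relaxed molecules of the two sides at ωB97M-V/def2-TZVP//B3LYP-D3(BJ)/def2-SVP in the gas phase lies 1.3 kcal/mol under the calculated value and counts as a hit.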